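The reactant `CC[C:6]1([O:8]C)[N:7]=[N:1]1` is a three-membered ring of one carbon and two nitrogen atoms. The ring carbon C6 carries two further groups: an ethyl group, bound through its methylene carbon, and a methoxy group, bound through O8. N7 and N1 bear no substituents and are joined to each other by a double bond, and each has a single bond to C6. C6 holds no hydrogen, and its four neighbours are N7, N1, O8 and that methylene carbon. The reaction as drawn, with labels on the reacting atoms, is `CC[C@:6]1([O:8]C)[N:7]=[N:1]1>>CC[C:6][O:8]C.[N:7]#[N:1]`. The step drawn here, read from left to right, is a loss of dinitrogen from a diazirine to a carbene.

Two bonds break, C6-N7 and C6-N1, and both start from C6, so the ring opens at that carbon and no ring remains on the right-hand side. The N7-N1 link is drawn double in the ring and triple in `N#N`, which stands as a separate molecule. C6 stands in `CC[C:6][O:8]C` with two neighbours, O8 and the methylene carbon, and the ethyl and methoxy groups stay on it on both sides of the arrow. The drawing leaves the energy of this change open, and with it the place of the transition state along the path.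

Two conventions apply from here on. For the energies, energies are given in electronic energy at B3LYP-D3(BJ)/def2-SVP in the gas phase, unless something else is named, and a barrier is counted from the minimum at the reactant end of the path. For the bonds, the charges are IAO charges and the bond orders are of Wiberg's kind, in the IAO basis.

Attention goes to C6 and its two ring bonds, C6-N7 and C6-N1. At 26% of the stretch of the path in which the bonds change the electronic energy at B3LYP-D3(BJ)/def2-SVP in the gas phase is 27.5 kcal/mol above the minimum at the reactant end of the path, with C6-N7 at 1.67 Å (bond order 0.74), C6-N1 at 1.96 Å (0.58). Where does the transition state lie? The transition state lies at 29% of the stretch of the path in which the bonds change. How high does it stand? The calculation finds a barrier of 27.9 kcal/mol in electronic energy above the minimum at the reactant end of the path at B3LYP-D3(BJ)/def2-SVP in the gas phase. The same saddle point carries a barrier of 29.7 kcal/mol in electronic energy above the minimum at the reactant end of the path at ωB97M-V/def2-TZVP//B3LYP-D3(BJ)/def2-SVP in the gas phase. How far have the two breaking bonds changed at that point? The two breaking bonds have made 36% of their change in bond order at the transition state, on average: by that measure (under 40% early, over 60% late) it is early; where it lies on the way, in per cent of the stretch, is another measure. Along the path the bonds change in one stage.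

Attention stays on N7 and N1 and on their distances from C6. At 99% of the stretch of the path in which the bonds change the electronic energy at B3LYP-D3(BJ)/def2-SVP in the gas phase is 6.4 kcal/mol above the minimum at the reactant end of the path, with C6-N7 at 2.56 Å (bond order 0.06), C6-N1 at 2.79 Å (0.04). The point at 99% of that stretch is not the path's end: its energy stands 4.3 kcal/mol above the minimum at the product end of the path. Overall the step carries a reaction energy of 2.1 kcal/mol in electronic energy between the minima at the two ends of the path at B3LYP-D3(BJ)/def2-SVP in the gas phase. On the same geometries the more reliable ωB97M-V/def2-TZVP gives this step a reaction energy of -3.3 kcal/mol. In electronic energy the path therefore ends below its start, not above.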